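A: `N[C:11](N)=[N:9]/[C:10](O)=[CH:2]/O>>N[C:11]1(N)[N:9]=[C:10](O)[C@H:2]1O` is the first reaction. Four atoms carry labels. C11 is the central carbon of a guanidine unit: it bears two amino groups and is double-bonded to N9. N9 is the imine nitrogen, and its other bond goes to C10. C10 is an alkene carbon with a hydroxyl group. C2 is the other alkene carbon, with one hydrogen and a hydroxyl group of its own.

B: Then C11, N9, C10 and C2 make a chain with a double bond at each end, and C11 and C2 are its two termini. Now the named atoms of the other molecule.

A: `[H]/[N:8]=[C:12](\N)[N:3]1C[C:13]1(C)[CH3:6]>>C[C:13](C[N:3]=[C:12](N)[NH2:8])=[CH2:6]` is the second reaction. The reactant holds a three-membered ring made of one nitrogen, one methylene group and one carbon with two methyl groups. N3 is the ring nitrogen and C13 the ring carbon with the two methyl groups. C6 is the carbon of one of these methyl groups, and H6 is one of its hydrogens. C12 is bonded to N3 outside the ring; it bears an amino group and is double-bonded to N8. N8 is an imine nitrogen with one hydrogen.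

B: A carbon with three nitrogens around it appears in both molecules. Tell me what happens between C11 and C2.

A: C11-C2 forms, and it is the one bond that forms; no bond breaks. The three bonds along the chain change their order. C11-N9 drops to a single bond, C10-N9 rises to a double bond, and C10-C2 drops to a single bond. The product is a four-membered ring. In it C11 has four single bonds, two of them to the amino groups, and C2 is a stereocentre with its hydrogen and its hydroxyl group still in place. The reacting atoms form a ring of four at the transition state.

B: Every hydrogen keeps its partner there. Now N3 and the methyl group at C6.

A: N8-H6 forms, the one bond that does. C6-H6 breaks and C13-N3 breaks, which opens the ring. C13-C6 rises to a double bond, C12-N3 rises to a double bond, and C12-N8 drops to a single bond. H6 leaves the methyl carbon and ends on N8, which becomes an amino nitrogen. The product is an open chain: a terminal alkene with C6 as its methylene end, one methyl group left on C13, and a methylene group that links C13 to N3. The reacting atoms form a ring of six at the transition state: N8, H6, C6, C13, N3 and C12.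

B: Compare the two products by their rings and their guanidine units.

A: In the first reaction a ring is made that was absent at the start, and the carbon between the nitrogens gives up its double bond. In the second reaction a ring is opened, an alkene appears, and the carbon between the nitrogens keeps one double bond, moved from one nitrogen to another. The first molecule has two hydroxyl groups and the second has none; the second has methyl groups and the first has none.

B: H6 is the atom to keep in view.

A: Going by the bonds named above, in the second reaction a hydrogen is among the atoms whose bonds form or break, in the first reaction none is; both start from one molecule and end as one. The level is ωB97M-V/def2-TZVP on geometries from B3LYP-D3(BJ)/def2-SVP in the gas phase throughout; each barrier is counted from the minimum at the reactant end of the path. Temperature 298.15 K; zero-point and thermal terms from a frequency calculation at B3LYP-D3(BJ)/def2-SVP. For the first reaction, in kcal/mol: 39.2 in electronic energy, 38.3 with zero-point energy, 37.9 as an enthalpy, 39.0 as a free energy (harmonic, 1 atm), 38.8 as a free energy (low modes after Grimme, 1 M). For the second reaction, in kcal/mol: 34.9 in electronic energy, 31.8 with zero-point energy, 31.3 as an enthalpy, 32.3 as a free energy (harmonic, 1 atm), 32.2 as a free energy (low modes after Grimme, 1 M). From 1 atm to 1 M neither free-energy barrier moves: in each reaction one species becomes one saddle point. Apart from the standard state, the last step moves the first reaction's barrier by -0.2 and the second's by -0.1 kcal/mol: the low modes' treatment after Grimme.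

B: Place the closure of C11 onto C2 among other ring closures of its kind.

A: Taking the ring closure alone, among the 2,894 reactions from one molecule with no hydrogen among the atoms whose bonds form or break, whose changing bonds close a ring of four, the zero-point step has a median of -1.9 and its first and last tenth at -3.3 and -0.8 kcal/mol: the first reaction's, -0.9 kcal/mol, lies between these two tenths. With the methyl hydrogen that ends on nitrogen, the second reaction's zero-point step, -3.1 kcal/mol, lies at the last tenth of the 624 reactions from one molecule, where a hydrogen goes from carbon to nitrogen: median -3.9, first and last tenth -4.9 and -3.1 kcal/mol.

B: H6 goes from C6 to N8. Put the two reactions next to each other.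

A: Hydrogen shift beside ring closure, adding zero-point energy moves the second reaction's barrier by -3.1 and the first reaction's by -0.9 kcal/mol: the second reaction's step is the lower by 2.2 kcal/mol.

B: Count the bonds to hydrogen. The first molecule has four on its amino groups, two on its hydroxyl groups and one on C2.

A: The second molecule has one on N8, two on the amino group, two on the ring methylene group and six on the two methyl groups; one of the six is C6-H6, which breaks. Next to the counts from the drawings, the first reaction has seven modes above 2,500 cm-1 in the reactant and seven at the saddle point; the second has eleven and ten; in both the first count equals the number of bonds to hydrogen atoms. Sorted into bonds to hydrogen and everything else, of the two zero-point steps the modes above 2,500 cm-1 give -0.2 in the first reaction and -4.7 kcal/mol in the second, 4.5 kcal/mol apart, the lower in the second reaction; all other modes together give -0.7 in the first and +1.6 kcal/mol in the second. Across the two drawings, the zero-point step is the lower where a hydrogen is among the atoms whose bonds form or break, as in 79 of 100 pairs of this kind. The modes above 2,500 cm-1 are the stretches of the bonds to hydrogen; in the second reaction the hydrogen whose bond breaks has no such stretch at the saddle point, and that stretch's zero-point energy comes off the barrier.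

B: Back to the ring with its two amino groups and the chain with its new amino group.

A: Ring closure and ring opening side by side, in electronic energy the first reaction's barrier is the higher by 4.3 kcal/mol, in free energy (low modes after Grimme, 1 M) by 6.6 kcal/mol: the gap has grown by 2.3 kcal/mol.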